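`CC[C:4]#[N+:2][CH2-:7].[CH2:6]=[O:1]`

C4-C6 and C7-O1 are the two bonds to make in `CC[C:4]#[N+:2][CH2-:7].[CH2:6]=[O:1]>>CC[C:4]1=[N:2][CH2:7][O:1][CH2:6]1`. The step drawn here, read from left to right, is a 1,3-dipolar cycloaddition of a nitrile ylide to a carbonyl group.

What are the two molecules on the left? The ylide is a chain: an ethyl group on C4, C4 triple-bonded to N2, and N2 joined to the methylene carbon C7. N2 bears a formal positive charge and C7 a formal negative one. Its partner is formaldehyde, with C6 doubly bonded to O1.

What stands on the right? One neutral molecule with a five-membered ring of C4, N2, C7, O1 and C6, in that order around the ring. The ring carries no formal charge.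

What becomes of the bonds already there? No atom pair comes apart. C6-O1 drops to a single bond, and the triple link between C4 and N2 becomes a double one.

The energies are electronic, in the gas phase; each reaction energy is taken between the separate, relaxed molecules of the two sides; the geometries come from B3LYP-D3(BJ)/def2-SVP and stay the same at both levels. For this step the calculation gives a reaction energy of -61.6 kcal/mol at B3LYP-D3(BJ)/def2-SVP and of -68.0 kcal/mol at ωB97M-V/def2-TZVP: the reaction energy shifts by -6.4 kcal/mol. Among the 51 steps counted for this class, the shift has its median at -6.0 kcal/mol; -6.5 kcal/mol to -5.2 kcal/mol holds eight of ten; this step is among those counted and lies inside that span. For a further step in this class, take 6.0 kcal/mol off its reaction energy at B3LYP-D3(BJ)/def2-SVP to estimate the one at ωB97M-V/def2-TZVP, with a margin of 0.8 kcal/mol, that span's farthest reach from its median; such a margin covers the move from one level to the other and says nothing of the error left at the second. Worked on this step, -61.6 kcal/mol less 6.0 kcal/mol makes -67.6 kcal/mol; the calculation at ωB97M-V/def2-TZVP has -68.0 kcal/mol; 0.4 kcal/mol apart, inside the margin.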